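The chloro member: `Cl[C:3]([CH:8]=[C:2]=[O:7])=[O:5].Cl[C:9]#[CH:6]>>Cl[c:3]1[cH:8][c:2](=[O:7])[cH:6][c:9](Cl)[o:5]1`. The isopropoxy member: `CC(C)O[C:3](=[O:5])[CH:8]=[C:2]=[O:7].Cl[C:9]#[CH:6]>>CC(C)O[c:3]1[o:5][c:9](Cl)[cH:6][c:2](=[O:7])[cH:8]1`. Taken from left to right as drawn, the one reaction is a [4+2] cycloaddition of an alpha-oxoketene with an alkyne to a 4H-pyran-4-one and so is the other.

The chloro member and the isopropoxy member differ in one group, the one on C3: a chlorine atom in the chloro member, and an isopropoxy group, bound through its oxygen, in the isopropoxy member. On the left-hand side of each reaction stand two molecules. One is the alpha-oxoketene, in which C3 carries the double-bonded O5 and is joined to C8, with C8, C2 and O7 forming the ketene unit. The other is the alkyne, with a chlorine atom on C9 and a hydrogen atom on C6. The right-hand side of each reaction is a single molecule with a six-membered ring. That ring runs through O5, C3, C8, C2, C6 and C9, with O7 outside it on C2. Two bonds form, O5-C9 and C2-C6, and none breaks. C3-C8 rises to a double bond, while O5-C3 and C8-C2 each drop to a single bond. C9-C6, a triple bond on the left-hand side, is a double bond on the right-hand side. The changed group sits on C3 on both sides. C3 is itself an atom whose bonds change, and it stands next to O5, one end of the new bond O5-C9. On the right-hand side, C3 is the ring carbon between O5 and C8.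

Only the level changes; the reaction energies stay electronic and in the gas phase; the same structures, those optimised at B3LYP-D3(BJ)/def2-SVP, are used at both levels; a difference of 1.0 kcal/mol or less is too close to call; above that, the lower reaction energy is the more negative or less positive one; right-hand side less left-hand side, taken between the separate, relaxed molecules of the two sides: that is either member's reaction energy. At M06-2X/def2-TZVP, -50.6 kcal/mol is computed as the reaction energy of the chloro member, -47.5 kcal/mol as that of the isopropoxy member, so that the chloro member lies 3.1 kcal/mol lower. Taken at ωB97M-V/def2-TZVP, the reaction energy is -51.1 kcal/mol in the chloro member's case and -48.1 kcal/mol in the isopropoxy member's; the difference comes to 3.0 kcal/mol, and the lower value belongs to the chloro member. The isopropoxy member's reaction energy less the chloro member's equals the energy of an exchange on paper, in which the isopropoxy member's reaction runs forwards and the chloro member's backwards. The shifts from M06-2X/def2-TZVP to ωB97M-V/def2-TZVP are -0.5 kcal/mol (the chloro member) and -0.6 kcal/mol (the isopropoxy member); the difference reads +3.1 kcal/mol at M06-2X/def2-TZVP and +3.0 kcal/mol at ωB97M-V/def2-TZVP and so changes by 0.1 kcal/mol. Within the class (333 counted pairs from 229 reactions), by size, reaction energies shift by 0.5 kcal/mol in the median and differences change by 0.3 kcal/mol; eight in ten differences change by no more than 0.6 kcal/mol; ranking is possible at M06-2X/def2-TZVP for 214 pairs: at ωB97M-V/def2-TZVP the ranking comes out the same in 202, opposite in none, too close to call in 12; that count includes this pair. On a further pair from this class, the difference at M06-2X/def2-TZVP is kept as the estimate at ωB97M-V/def2-TZVP, with 0.6 kcal/mol either way covering eight cases out of ten; the ranking is kept in 202 of 214 ranked pairs; single reaction energies are shifted more, but less than twice as much: 0.5 kcal/mol against 0.3 kcal/mol in the median; the accuracy of either level is not what these counts test. This pair: a change of 0.1 kcal/mol in the difference, within the 0.6 kcal/mol that covers eight pairs in ten; at M06-2X/def2-TZVP as at ωB97M-V/def2-TZVP, the lower reaction energy belongs to the chloro member.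

How often such an estimate holds was counted on some computed cases of the class; for further cases it may hold less often.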